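Made and broken in `C[B:2](C)[C@H:3]1[CH:4]=[CH:5][CH:7]=[C:6]1c1ccc(C#N)cc1>>C[B:2](C)[C@@H:4]1[CH:3]=[C:6](c2ccc(C#N)cc2)[CH:7]=[CH:5]1`: B2-C4 forms, B2-C3 breaks. As drawn, from left to right, this step is a [1,5]-sigmatropic shift of a boryl group around a cyclopentadiene ring.

Start with the reactant. It is a five-membered carbon ring, running C3, C4, C5, C7, C6 and closing through the C3-C6 bond. C3 is the one saturated ring carbon. It bears a hydrogen and B2, and B2 bears two methyl groups, so the boron has three carbon neighbours and no further substituent. The ring double bonds are C4-C5 and C7-C6, linked by the single bond C5-C7. C4, C5 and C7 each carry one hydrogen. C6 carries no hydrogen: it bears the aryl group, a phenyl ring with a cyano group para to C6.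

Note where that puts things: C3 has two ring neighbours, C6 with the aryl group and C4 with its hydrogen. B2 ends up on C4, the side without the aryl group, one ring bond away from where it started. C4-C5 drops to a single bond, and C7-C6 drops to a single bond as well. The hydrogens stay on their carbons, and so do the methyl groups on B2 and the aryl group on C6. Same atoms on both sides: the product is an isomer of the reactant.

New in the product: the double bonds C3-C6 and C5-C7, with C4 as the saturated ring carbon, bearing its hydrogen and the dimethylboryl group. C3 now stands between the boron-bearing C4 and the aryl-bearing C6.

Geometries from B3LYP-D3(BJ)/def2-SVP; on them electronic energies in the gas phase, barriers from the reactant at its lowest located minimum. At B3LYP/def2-SVP this step's barrier is 4.6 kcal/mol, at B3LYP-D3(BJ)/def2-SVP 5.3 kcal/mol: a move by +0.7 kcal/mol. Over 38 steps of the class, computed alike, that change has a median of +0.1 kcal/mol; its middle eight tenths run from -0.9 kcal/mol to +0.8 kcal/mol: this step lies inside that span. A small median move, +0.1 kcal/mol: what counts on a next step of this class computed alike is the allowance, 1.0 kcal/mol around the barrier at B3LYP/def2-SVP with the median added: it held in eight of ten or more of these steps. For this step too the sum came within the allowance: 4.7 kcal/mol, 0.6 kcal/mol from its barrier at B3LYP-D3(BJ)/def2-SVP; taken as it is, the barrier at B3LYP/def2-SVP misses that at B3LYP-D3(BJ)/def2-SVP by 0.7 kcal/mol; this step is itself among the 38 steps counted.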